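What the forecaster had to work with: the two structures, the bonds that change, the level, the medium and the question asked. What it lacked: every number from the calculation. I start where it started, with the drawing.

The step as drawn: `c1ccc([N+:6](=[CH2:5])[O-:4])cc1.N#C/[CH:7]=[CH:8]/C#N>>N#C[C@H:7]1[CH2:5][N:6](c2ccccc2)[O:4][C@@H:8]1C#N`.

The step drawn here, read from left to right, is a 1,3-dipolar cycloaddition of a nitrone to an alkene.

Partner A is `[CH2:5]=[N+:6]([O-:4])c1ccccc1`, which bears O4, C5 and N6, and partner B is `N#C/[CH:7]=[CH:8]/C#N`, which bears C7 and C8.

Reading partner A off the drawing: N6 carries the phenyl ring and the formal positive charge, O4 carries the formal negative charge, and C5 is a bare methylene end joined to N6 by a double bond. Reading partner B: C7 and C8 are joined by a double bond, and each of them carries one cyano group. The two carbons of partner B look alike in the drawing, so the two new bonds differ through partner A: one ends on its carbon, the other on its oxygen. In the product C5 is bonded to C7 and O4 is bonded to C8, so two bonds form, C5-C7 and O4-C8. C5-N6 drops to a single bond, and C7-C8 drops to a single bond. Partner A supplies the chain of three atoms O4, N6 and C5, and partner B supplies the two atoms C7 and C8. The product therefore holds a five-membered ring, with the phenyl ring still on N6 and one cyano group on each of C7 and C8. The formal charges of partner A are gone in the drawn product.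

Now the forecast, from those structures alone. The forecaster reasoned that partner A would be the nucleophilic component. It reasoned that the two cyano groups would pull electron density out of the alkene of partner B. The forecaster mistook C5 for the more nucleophilic end of partner A, which in a nitrone is the oxygen, and judged that C5 would bond more strongly at the transition state. It inferred that C5-C7 would be shorter than O4-C8 at the transition state. The forecaster thought that the strong activation by the two cyano groups should make the barrier low. It concluded that both new bonds would still be long at the transition state, and that the transition state would be early.

Now the calculation, geometry to begin with. The saddle point on the path has a single imaginary frequency of 356i cm-1. Along the path the bonds change in one stage.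

For the carbon-carbon contact, the optimised structure has C5-C7 at 2.10 Å at the transition state. The forecast of 2.20 Å for C5-C7 is 0.10 Å longer than the calculated value and counts as a hit.

On the oxygen side, the same structure has O4-C8 at 2.10 Å. The forecast of 2.40 Å for O4-C8 is 0.30 Å longer than the calculated value.

For a yardstick, the finished ring has C5-C7 at 1.56 Å at the product end of the path and O4-C8 at 1.44 Å.

Next, how far the bonds have come. By bond order is meant the Wiberg bond order in the IAO basis, by charge the IAO charge, at B3LYP-D3(BJ)/def2-SVP. The two new contacts carry a bond order of 0.43 for C5-C7 at the transition state and a bond order of 0.35 for O4-C8. The bonds present from the outset sit at a bond order of 1.32 for C5-N6, a bond order of 1.35 for C7-C8 and a bond order of 1.23 for N6-O4. C5-C7 stands at 44% of its change in bond order, and O4-C8 stands at 34% of its change in bond order. The two forming bonds have made 39% of their change in bond order on average. The blind forecast that the transition state would be early holds: the transition state is early.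

Charge moves between the partners as well: partner A has given up 0.14 e of charge at the transition state, and partner B has taken up 0.14 e of charge at the transition state. The methylene end starts with -0.25 e on C5 at the reactant end of the path and then has -0.16 e on C5 at the transition state. The oxygen end starts with -0.49 e on O4 at the reactant end of the path and then has -0.39 e on O4 at the transition state.

Energies now. The level is ωB97M-V/def2-TZVP//B3LYP-D3(BJ)/def2-SVP in the gas phase, the energies are given in electronic energy and a barrier is counted from the complex of the two partners, unless something else is named. Bending both partners into their saddle-point shapes has a price, and the electronic distortion energy of partner B at B3LYP-D3(BJ)/def2-SVP in the gas phase, 10.1 kcal/mol, is smaller than that of partner A, 12.7 kcal/mol. Against that price stands an electronic interaction energy of -24.9 kcal/mol between the two distorted partners at the transition state at B3LYP-D3(BJ)/def2-SVP in the gas phase.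

For the frontier orbitals, partner A has the HOMO of partner A at -6.2 eV at B3LYP-D3(BJ)/def2-SVP and the LUMO of partner A at -1.6 eV at B3LYP-D3(BJ)/def2-SVP. Partner B has the HOMO of partner B at -8.5 eV at B3LYP-D3(BJ)/def2-SVP and the LUMO of partner B at -3.2 eV at B3LYP-D3(BJ)/def2-SVP. The gap from the HOMO of partner B to the LUMO of partner A at B3LYP-D3(BJ)/def2-SVP, 7.0 eV, is larger than the gap from the HOMO of partner A to the LUMO of partner B at B3LYP-D3(BJ)/def2-SVP, 2.9 eV.

The whole step comes with a -26.5 kcal/mol reaction energy at ωB97M-V/def2-TZVP//B3LYP-D3(BJ)/def2-SVP in the gas phase, in electronic energy, between the minima at the two ends of the path.

Last question: how high is the climb? Keeping the structures of the saddle point and of the minima on both sides as B3LYP-D3(BJ)/def2-SVP gave them, the barrier in electronic energy above the complex of the two partners in the gas phase is 8.0 kcal/mol at B3LYP-D3(BJ)/def2-SVP, 10.6 kcal/mol at B3LYP-D3(BJ)/def2-TZVP, 7.3 kcal/mol at PBE0-D3(BJ)/def2-TZVP, 11.9 kcal/mol at ωB97X-D/def2-TZVP and 10.8 kcal/mol at ωB97M-V/def2-TZVP. The blind forecast of 12.0 kcal/mol for the barrier in electronic energy above the complex of the two partners at ωB97M-V/def2-TZVP//B3LYP-D3(BJ)/def2-SVP in the gas phase lies 1.2 kcal/mol over the calculated value and counts as a hit.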